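`C[Si](C)(C)[C:11]1=[CH:5][C@@:10]2(C)[N:2]=[N:7][C@@H:9]1[N:6]=[N:8]2`

Which bonds have to be made and broken when this bicycle gives up dinitrogen, and what barrier does the step carry?

The two bonds to break are C10-N8 and N6-C9, and no bond has to be made between atoms that start unbonded, as the reaction drawn here shows: `C[Si](C)(C)[C:11]1=[CH:5][C@@:10]2(C)[N:2]=[N:7][C@@H:9]1[N:6]=[N:8]2>>C[Si](C)(C)[c:11]1[cH:9][n:7][n:2][c:10](C)[cH:5]1.[N:6]#[N:8]`. As drawn, from left to right, this step is a retro-Diels-Alder loss of dinitrogen from the bicyclic adduct of an azine and an alkyne.

The reactant is a bicycle with two bridgehead atoms, C9 and C10, joined by three bridges of two atoms each. One bridge is C5 and C11, with a carbon-carbon double bond between them. The other two bridges are N2 and N7, and N6 and N8, each a nitrogen-nitrogen double bond. Bridgehead C10 carries a methyl group and is bonded to C5, N2 and N8. Bridgehead C9 carries a hydrogen and is bonded to C11, N7 and N6. C11 carries the trimethylsilyl group, and C5 a hydrogen. Breaking C10-N8 and N6-C9 frees the N6-N8 bridge as dinitrogen, with a triple bond between N6 and N8. The remaining atoms form a six-membered pyridazine ring with N2 and N7 adjacent, in which the methyl group on C10 and the hydrogen on C9 now stand on ring atoms of three neighbours each.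

The two barriers are taken from the reactant at its lowest located minimum; one level serves throughout, B3LYP-D3(BJ)/def2-SVP, for geometries and harmonic frequencies too; free energies are for an ideal gas at 1 atm, 298.15 K; in this class one molecule passes through the saddle point. Zero-point energy, thermal enthalpy and entropy all change on the way up; the first two changes, and minus the temperature times the third, make the electronic barrier a free energy of activation. For this step the calculation gives 1.3 kcal/mol in electronic energy and 0.5 kcal/mol in free energy: its correction is -0.8 kcal/mol. 53 steps of the class are counted: their median correction is -0.8 kcal/mol, and four of five run from -1.0 kcal/mol to -0.7 kcal/mol; this step's correction lies inside that range. Take 0.8 kcal/mol off a further step's electronic barrier to estimate its barrier in free energy; of the class's counted steps at least four in five lay within the margin, 0.2 kcal/mol. 1.3 kcal/mol less 0.8 kcal/mol leaves 0.5 kcal/mol; computed: 0.5 kcal/mol; the gap, 0.0 kcal/mol, lies inside the margin.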